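Bonds to make and break in `CO[C-:2]([CH:5]=[CH2:7])[N+:4](C)=[CH2:9]>>CO[C:2]1=[CH:5][CH2:7][CH2:9][N:4]1C`: C9-C7 forms, and no bond breaks outright. As drawn, from left to right, this step is a 1,5-electrocyclisation of a C-vinyl azomethine ylide. Left side: an open-chain ylide, neutral overall, with the formal minus charge on C2 and the formal plus charge on N4, the two atoms bonded to each other. C2 also bears a methoxy group and a vinyl group made up of C5 and C7, with C7 as its methylene end. N4 bears a methyl group and is double-bonded to C9, a second methylene end. Right side: a neutral five-membered ring of C2, C5, C7, C9 and N4, with no formal charges. N4-C9 drops to a single bond. C5-C7 drops to a single bond. C2-C5 rises to a double bond. On the product side, C2 is an alkene carbon holding the methoxy oxygen and N4, C5 is its alkene partner with one hydrogen, and C7 and C9 are both ring methylene carbons. Both levels are run on one set of geometries, from B3LYP-D3(BJ)/def2-SVP; by reaction energy is meant the difference between the reactant and the product, each at its lowest located minimum; all energies are electronic energies in the gas phase. This step's reaction energy reads -42.5 kcal/mol at B3LYP-D3(BJ)/def2-SVP and -50.7 kcal/mol at ωB97M-V/def2-TZVP: the reaction energy shifts by -8.2 kcal/mol. In this class, with 124 steps counted, the same change of level shifts the reaction energy by -6.4 kcal/mol in the median, by -8.1 kcal/mol to -3.9 kcal/mol in eight of ten; this step is among those counted and lies under that span. On a further step of the class, its reaction energy at B3LYP-D3(BJ)/def2-SVP less 6.4 kcal/mol stands for the one at ωB97M-V/def2-TZVP, give or take 2.5 kcal/mol (how far that span reaches from its median); that margin is on the change of level alone. For this step the rule yields -42.5 kcal/mol less 6.4 kcal/mol, that is -48.9 kcal/mol; the calculation at ωB97M-V/def2-TZVP has -50.7 kcal/mol; the difference, 1.8 kcal/mol, is inside the margin; since the margin is the span's longer side, a step beyond the end nearer the median can still lie inside it.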